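How high is the barrier when `C[c:11]1[n:3][n:5][cH:4][n:7][n:1]1` adds to `[CH2:2]=[CH:10]C1CCC1`, and which of its numbers do I quote?

Start with the drawing. In the six-membered ring, C11 carries a methyl group and sits between N1 and N3, while C4 carries a hydrogen and sits between N5 and N7. On the alkene, C10 carries the cyclobutyl group and C2 is the methylene end. The new bonds are C11-C10 and C4-C2. In the drawn product, C10-C2 drops to a single bond. N1-N7 and N3-N5 each rise to a double bond.

The forecaster pictured the electron-poor ring adding across C11 and C4. The forecaster reasoned that the methyl group on C11 should raise the barrier a little. The cyclobutyl group on C10 should help the ring electronically but hinder the approach at C11. The forecaster judged the alkene otherwise unactivated, so the barrier should sit where plain alkenes sit. The forecaster expected a clearly downhill step, since two new sigma bonds and two azo groups should outweigh the lost ring stabilisation and the price of the new bicyclic frame.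

Now to the numbers, with one convention in place: energies are given in electronic energy at ωB97M-V/def2-TZVP//B3LYP-D3(BJ)/def2-SVP in the gas phase, unless something else is named, and a barrier is counted from the separated molecules. For the climb to the saddle point, the calculation arrives at a 13.1 kcal/mol barrier in electronic energy above the separated molecules at ωB97M-V/def2-TZVP//B3LYP-D3(BJ)/def2-SVP in the gas phase. On the height of that saddle point, the blind forecast of 24.0 kcal/mol for the barrier in electronic energy above the separated molecules at ωB97M-V/def2-TZVP//B3LYP-D3(BJ)/def2-SVP in the gas phase lies 10.9 kcal/mol over the calculated value. For the step as a whole, the computed figure is a reaction energy of -26.5 kcal/mol in electronic energy between the separate, relaxed molecules of the two sides at ωB97M-V/def2-TZVP//B3LYP-D3(BJ)/def2-SVP in the gas phase. The blind forecast of -22.0 kcal/mol for the reaction energy in electronic energy between the separate, relaxed molecules of the two sides at ωB97M-V/def2-TZVP//B3LYP-D3(BJ)/def2-SVP in the gas phase lies 4.5 kcal/mol over the calculated value.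

Your second question concerns the same saddle point, taken one kind of energy at a time. The first correction brings a 15.3 kcal/mol barrier in electronic energy with zero-point energy above the separated molecules at ωB97M-V/def2-TZVP//B3LYP-D3(BJ)/def2-SVP in the gas phase. Enthalpy is the next stop, with a 14.2 kcal/mol barrier in enthalpy above the separated molecules at ωB97M-V/def2-TZVP//B3LYP-D3(BJ)/def2-SVP in the gas phase. Free energy then gives a 30.2 kcal/mol barrier in free energy (harmonic, 1 atm) above the separated molecules at ωB97M-V/def2-TZVP//B3LYP-D3(BJ)/def2-SVP in the gas phase. Going from electronic energy to free energy (harmonic, 1 atm) at B3LYP-D3(BJ)/def2-SVP in the gas phase raises the barrier, counted from the separated molecules, by 17.1 kcal/mol.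

The treatment of low modes after Grimme places each vibration's entropy between that of a harmonic oscillator and that of a free rotor, the softer the vibration the closer to the rotor, while zero-point energy and enthalpy stay harmonic. With that treatment, the value is a 29.9 kcal/mol barrier in free energy (low modes after Grimme, 1 atm) above the separated molecules at ωB97M-V/def2-TZVP//B3LYP-D3(BJ)/def2-SVP in the gas phase. Changing the standard state gives a 28.3 kcal/mol barrier in free energy (harmonic, 1 M) above the separated molecules at ωB97M-V/def2-TZVP//B3LYP-D3(BJ)/def2-SVP in the gas phase. Applying both changes gives a 28.0 kcal/mol barrier in free energy (low modes after Grimme, 1 M) above the separated molecules at ωB97M-V/def2-TZVP//B3LYP-D3(BJ)/def2-SVP in the gas phase.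

Now keep the geometries fixed and change the method. The barrier in electronic energy above the separated molecules in the gas phase, always with the saddle point and the minima on both sides as optimised at B3LYP-D3(BJ)/def2-SVP, comes to 8.6 kcal/mol at B3LYP-D3(BJ)/def2-SVP, 19.2 kcal/mol at B3LYP/6-31G(d), 12.4 kcal/mol at M06-2X/def2-TZVP, 5.4 kcal/mol at PBE0-D3(BJ)/def2-SVP and 13.1 kcal/mol at ωB97M-V/def2-TZVP. Seen as a shift, set against B3LYP-D3(BJ)/def2-SVP, B3LYP/6-31G(d)//B3LYP-D3(BJ)/def2-SVP raises the barrier, counted from the separated molecules, by 10.5 kcal/mol, both in electronic energy in the gas phase. Likewise, set against B3LYP-D3(BJ)/def2-SVP, M06-2X/def2-TZVP//B3LYP-D3(BJ)/def2-SVP raises the barrier, counted from the separated molecules, by 3.7 kcal/mol, both in electronic energy in the gas phase. Finally, set against B3LYP-D3(BJ)/def2-SVP, PBE0-D3(BJ)/def2-SVP//B3LYP-D3(BJ)/def2-SVP lowers the barrier, counted from the separated molecules, by 3.2 kcal/mol, both in electronic energy in the gas phase.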